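Start with the frontier orbital energies of the two molecules in `[CH:4]#[N+:1][NH-:5].C[C:9](c1ccc(OC(F)(F)F)cc1)=[S:7]>>C[C@:9]1(c2ccc(OC(F)(F)F)cc2)[NH:5][N:1]=[CH:4][S:7]1`, where partner A is `[CH:4]#[N+:1][NH-:5]`, which bears N1, C4 and N5, and partner B is `C[C:9](=[S:7])c1ccc(OC(F)(F)F)cc1`, which bears S7 and C9. Partner A brings the HOMO of partner A at -6.5 eV at B3LYP-D3(BJ)/def2-SVP and the LUMO of partner A at -0.7 eV at B3LYP-D3(BJ)/def2-SVP. Partner B brings the HOMO of partner B at -6.0 eV at B3LYP-D3(BJ)/def2-SVP and the LUMO of partner B at -2.7 eV at B3LYP-D3(BJ)/def2-SVP. Which filled orbital lies closer to which empty one? The two pairings can be set side by side: the gap from the HOMO of partner B to the LUMO of partner A at B3LYP-D3(BJ)/def2-SVP, 5.3 eV, is larger than the gap from the HOMO of partner A to the LUMO of partner B at B3LYP-D3(BJ)/def2-SVP, 3.9 eV.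

As drawn, from left to right, this step is a 1,3-dipolar cycloaddition of a nitrile imine to a thiocarbonyl group.

What has to change in the drawn structures? Two bonds form, C4-S7 and N5-C9. Partner A is a chain of three atoms, with N1 in the middle, C4 at one end and N5 at the other, and each end carries one hydrogen. In partner B, C9 bears a methyl group and a benzene ring with the trifluoromethoxy group on it, and S7 is joined to C9 alone. C4-N1 drops to a double bond, and S7-C9 drops to a single bond. The new ring holds five atoms: C4, S7, C9, N5 and N1.

How close have the reacting ends come at the transition state, where these atoms form a ring of five? The optimised structure has lengths of 2.57 Å for C4-S7 and 2.54 Å for N5-C9 at the transition state. The product has C4-S7 at 1.78 Å at the product end of the path and N5-C9 at 1.47 Å.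

How far has each bond changed by then? Charges are IAO charges and bond orders are Wiberg bond orders in the IAO basis, at B3LYP-D3(BJ)/def2-SVP. The transition state carries C4-S7 with a bond order of 0.22 at the transition state and N5-C9 with a bond order of 0.17. The three bonds of the old framework stand at C4-N1 with a bond order of 2.19, S7-C9 with a bond order of 1.60 and N1-N5 with a bond order of 1.50. Put as progress, C4-S7 stands at 19% of its change in bond order, and N5-C9 stands at 15% of its change in bond order. At the transition state, C4-S7 and N5-C9 are about equally far along, and the transition state is early. Over the whole path, along the path the bonds change in one stage.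

Which partner gives electrons at this point? In the calculation, partner A has given up 0.12 e of charge at the transition state, and partner B has taken up 0.12 e of charge at the transition state.

What does it cost to bend each partner into shape? Energies are given in electronic energy at ωB97M-V/def2-TZVP//B3LYP-D3(BJ)/def2-SVP in the gas phase, unless something else is named, and a barrier is counted from the separated molecules. For the two partners, the electronic distortion energy of partner A at B3LYP-D3(BJ)/def2-SVP in the gas phase, 5.5 kcal/mol, is larger than that of partner B, 1.8 kcal/mol. Against this cost stands an electronic interaction energy of -12.4 kcal/mol between the two distorted partners at the transition state at B3LYP-D3(BJ)/def2-SVP in the gas phase.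

How high is the barrier? The calculation gives a barrier in electronic energy above the separated molecules at ωB97M-V/def2-TZVP//B3LYP-D3(BJ)/def2-SVP in the gas phase that comes to -1.7 kcal/mol. Beside it stands a barrier in electronic energy above the complex of the two partners at ωB97M-V/def2-TZVP//B3LYP-D3(BJ)/def2-SVP in the gas phase that comes to 3.1 kcal/mol. The minus sign means that the saddle point lies below the separated molecules, which first bind to a complex 4.8 kcal/mol below them.

Where does the step end? The calculation closes it with a reaction energy of -63.8 kcal/mol in electronic energy between the separate, relaxed molecules of the two sides at ωB97M-V/def2-TZVP//B3LYP-D3(BJ)/def2-SVP in the gas phase.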